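`Nc1n[c:5](O)[cH:2][nH:8]1`

Two bonds to one hydrogen carry this step: C2-H2 breaks and C5-H2 forms. In the reactant `Nc1n[c:5](O)[cH:2][nH:8]1` the hydrogen H2 stands on the ring carbon C2, and C5, the ring neighbour of C2, bears the hydroxyl group. In the product `NC1=N[C@H:5](O)[C-:2]=[NH+:8]1` the same hydrogen stands on C5, next to that hydroxyl group.

What is left at the place the hydrogen came from? As drawn, C2 in the product has no hydrogen and carries a formal negative charge, while its other neighbour N8 carries a formal positive charge. The five-membered ring itself stays closed, and the amino group keeps its place.

What does the saddle point look like? H2 passes from one carbon to the carbon directly bonded to it, so the reacting atoms C2, H2 and C5 form a ring of three atoms at the saddle point. The saddle point and the minima on both sides were optimised at B3LYP-D3(BJ)/def2-SVP.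

How high is the climb, and where does the path end in energy? Before any answer a convention is needed: energies are given in electronic energy at B3LYP-D3(BJ)/def2-SVP in the gas phase, unless something else is named, and a barrier is counted from the minimum at the reactant end of the path. For the hydrogen shift the calculation gives a barrier of 64.0 kcal/mol in electronic energy above the minimum at the reactant end of the path at B3LYP-D3(BJ)/def2-SVP in the gas phase. For the product end of the path it gives a reaction energy of 55.5 kcal/mol in electronic energy between the minima at the two ends of the path at B3LYP-D3(BJ)/def2-SVP in the gas phase.

How much do these numbers move when another functional with another basis set is put on the same structures? Taking the next functional, the calculation gives a barrier of 62.4 kcal/mol in electronic energy above the minimum at the reactant end of the path at M06-2X/def2-TZVP//B3LYP-D3(BJ)/def2-SVP in the gas phase. As the calculation has it, going from B3LYP-D3(BJ)/def2-SVP to M06-2X/def2-TZVP//B3LYP-D3(BJ)/def2-SVP, in electronic energy in the gas phase, lowers the barrier, counted from the minimum at the reactant end of the path, by 1.6 kcal/mol. Beside this barrier stands a reaction energy of 53.1 kcal/mol in electronic energy between the minima at the two ends of the path at M06-2X/def2-TZVP//B3LYP-D3(BJ)/def2-SVP in the gas phase.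

What does the third functional give, with the basis set of the second? Here the calculation gives a barrier of 60.0 kcal/mol in electronic energy above the minimum at the reactant end of the path at ωB97M-V/def2-TZVP//B3LYP-D3(BJ)/def2-SVP in the gas phase, and beside it a reaction energy of 50.5 kcal/mol in electronic energy between the minima at the two ends of the path at ωB97M-V/def2-TZVP//B3LYP-D3(BJ)/def2-SVP in the gas phase. Against the level of the geometry, the calculation finds that going from B3LYP-D3(BJ)/def2-SVP to ωB97M-V/def2-TZVP//B3LYP-D3(BJ)/def2-SVP, in electronic energy in the gas phase, lowers the barrier, counted from the minimum at the reactant end of the path, by 4.1 kcal/mol.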